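Picture what the forecaster had on the desk: the reactant `[H]/[N:5]=[CH:3]/[CH:4](O)[CH:2]=O`, the product `O=[CH:2][NH:5]/[CH:3]=[CH:4]/O`, the list of bonds that change, and the method to be used. What was missing? Every number of the calculation. You are in the same position for a moment, so read the structures with me.

C4 carries a hydroxyl group, the formyl carbon C2 and the imine carbon C3. C3 is doubly bonded to N5, and N5 bears a hydrogen. In the product the formyl group sits on nitrogen. N5-C2 forms and C2-C4 breaks. C4-C3 rises to a double bond, and N5-C3 drops to a single bond. Which atoms take part? N5, C3, C4 and C2, and at the transition state they make a ring of four atoms.

How did the forecast run from there? The forecaster pictured the formyl carbon as partly bonded to both of its partners at once, and it reasoned that a ring this small would keep the barrier up. Against that, the forecaster argued that the hydroxyl oxygen should help C4 as its bond to the formyl carbon stretches. The forecaster thought that the amide-type product would lie below the reactant, and it reasoned that this should pull the barrier down. For the geometry, it expected the breaking bond to be stretched clearly beyond its normal length. The new bond to nitrogen should be shorter than the breaking one, the forecaster argued, since it judged nitrogen a good nucleophile toward a carbonyl carbon and expected a strong product bond. The forecaster concluded that both bonds would be roughly midway in their change, so the transition state should be central.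

Now the optimised structures, and geometry comes before energy. You can follow the new bond from the saddle point to its end, where the product has an N5-C2 distance of 1.36 Å at the product end of the path. At the saddle point itself the geometry has an N5-C2 distance of 1.53 Å at the transition state. On this contact, the forecast of 1.85 Å for N5-C2 is 0.32 Å longer than the calculated value.

What about the bond that is given up? It starts with a C2-C4 distance of 1.53 Å at the reactant end of the path, and the saddle point shows a C2-C4 distance of 1.98 Å at the transition state. The forecast of 2.05 Å for C2-C4 is 0.07 Å longer than the calculated value and counts as a hit.

How high does the molecule have to climb to reach that geometry? A word on conventions comes before the answer: the level is M06-2X/def2-TZVP//B3LYP-D3(BJ)/def2-SVP in the gas phase and the energies are given in electronic energy, unless something else is named; a barrier is counted from the minimum at the reactant end of the path. On the shape of the path, the path runs in one stage. The end point of the path corresponds to a -11.0 kcal/mol reaction energy in electronic energy between the minima at the two ends of the path at M06-2X/def2-TZVP//B3LYP-D3(BJ)/def2-SVP in the gas phase. You may ask how the choice of functional shows in the climb. Two other functionals were tried on the same geometries: one yields a barrier of 52.0 kcal/mol in electronic energy above the minimum at the reactant end of the path at B3LYP-D3(BJ)/def2-SVP in the gas phase. Another yields a barrier of 56.1 kcal/mol in electronic energy above the minimum at the reactant end of the path at ωB97M-V/def2-TZVP//B3LYP-D3(BJ)/def2-SVP in the gas phase. With the reference method, the calculation finds a barrier of 55.6 kcal/mol in electronic energy above the minimum at the reactant end of the path at M06-2X/def2-TZVP//B3LYP-D3(BJ)/def2-SVP in the gas phase. As to the height of that climb, the blind forecast of 38.0 kcal/mol for the barrier in electronic energy above the minimum at the reactant end of the path at M06-2X/def2-TZVP//B3LYP-D3(BJ)/def2-SVP in the gas phase lies 17.6 kcal/mol under the calculated value.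

Where on the path does the saddle point stand? Lengths alone leave that open, and bond orders are the tool for it. Here the bond orders are of Wiberg's kind, in the IAO basis and the charges are IAO charges, at B3LYP-D3(BJ)/def2-SVP. At the saddle point the analysis assigns a bond order of 0.85 for N5-C2 at the transition state and a bond order of 0.45 for C2-C4. Turned into progress, N5-C2 stands at 69% of its change in bond order, and C2-C4 stands at 54% of its change in bond order. The two bonds of the frame that only change their order show a bond order of 1.24 for C4-C3 and a bond order of 1.52 for N5-C3. For the pair that is made and given up, on average the two forming and breaking bonds stand at 62% of their change in bond order. With that in hand you can take up the position of the saddle point: the blind forecast that the transition state would be central does not hold: the transition state is late.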